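On the left of `CN(C)[C:9]([O:8][CH2:7][C:3](C)=[CH2:5])=[S:4]>>CN(C)[C:9](=[O:8])[S:4][CH2:5][C:3](C)=[CH2:7]`, C9 carries a dimethylamino group, a double bond to S4 and a single bond to O8. The oxygen O8 links C9 to the methylene C7. Next to C7 stands C3, which bears a methyl group and a double bond to the terminal methylene C5. S4 and C5 lie at the two ends of a chain of six atoms: S4, C9, O8, C7, C3, C5.

The step drawn here, read from left to right, is a concerted [3,3] rearrangement of an O-allylic thiono compound to the S-allylic thiolo compound. S4-C5 forms and O8-C7 breaks in the same step. C9-O8 rises to a double bond and S4-C9 drops to a single bond. C7-C3 rises to a double bond and C3-C5 drops to a single bond. At the transition state the reacting atoms form a ring of six atoms in the chair shape.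

The forecaster reasoned that the nitrogen on C9 made S4 soft and nucleophilic. The forecaster expected S4 to reach toward C5 at long distance. The forecaster judged the breaking carbon-oxygen bond to be a moderately weak alkyl-oxygen bond of a thiocarbamate ester. The forecaster concluded that the barrier should lie below that of an all-carbon analogue and should still require heating. For the energy of the whole step, the forecaster reasoned that exchanging the carbon-sulfur double bond for a carbon-oxygen double bond was strongly favourable. It argued that trading a carbon-oxygen single bond for a carbon-sulfur single bond cost back part of that gain. The forecaster expected a clearly downhill step.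

This discussion concerns one saddle point and the several numbers that can be quoted as its barrier. Unless something else is named, an energy here is an electronic energy at ωB97M-V/def2-TZVP on geometries from B3LYP-D3(BJ)/def2-SVP in the gas phase, and a barrier is counted from the reactant at its lowest located minimum. The calculation arrives at a 33.4 kcal/mol barrier in electronic energy above the reactant at its lowest located minimum at ωB97M-V/def2-TZVP//B3LYP-D3(BJ)/def2-SVP in the gas phase. The blind forecast of 26.0 kcal/mol for the barrier in electronic energy above the reactant at its lowest located minimum at ωB97M-V/def2-TZVP//B3LYP-D3(BJ)/def2-SVP in the gas phase lies 7.4 kcal/mol under the calculated value. The next member of the series is a 31.8 kcal/mol barrier in electronic energy with zero-point energy above the reactant at its lowest located minimum at ωB97M-V/def2-TZVP//B3LYP-D3(BJ)/def2-SVP in the gas phase. Then comes a 31.5 kcal/mol barrier in enthalpy above the reactant at its lowest located minimum at ωB97M-V/def2-TZVP//B3LYP-D3(BJ)/def2-SVP in the gas phase.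

The quantity that comes next is the difference between the saddle point and the reactant from which it is counted, with both enthalpy and entropy contained in it. The harmonic treatment gives a 33.1 kcal/mol barrier in free energy (harmonic, 1 atm) above the reactant at its lowest located minimum at ωB97M-V/def2-TZVP//B3LYP-D3(BJ)/def2-SVP in the gas phase. The change of standard state yields a 33.1 kcal/mol barrier in free energy (harmonic, 1 M) above the reactant at its lowest located minimum at ωB97M-V/def2-TZVP//B3LYP-D3(BJ)/def2-SVP in the gas phase. The treatment of low modes supplies a 32.5 kcal/mol barrier in free energy (low modes after Grimme, 1 atm) above the reactant at its lowest located minimum at ωB97M-V/def2-TZVP//B3LYP-D3(BJ)/def2-SVP in the gas phase. At the other standard state this becomes a 32.5 kcal/mol barrier in free energy (low modes after Grimme, 1 M) above the reactant at its lowest located minimum at ωB97M-V/def2-TZVP//B3LYP-D3(BJ)/def2-SVP in the gas phase.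

The path closes with a reaction energy of -7.3 kcal/mol in electronic energy between the minima at the two ends of the path at ωB97M-V/def2-TZVP//B3LYP-D3(BJ)/def2-SVP in the gas phase. The geometry method finds a reaction energy of -6.0 kcal/mol in electronic energy between the minima at the two ends of the path at B3LYP-D3(BJ)/def2-SVP in the gas phase. The two sides show a reaction energy of -12.6 kcal/mol in electronic energy between the separate, relaxed molecules of the two sides at ωB97M-V/def2-TZVP//B3LYP-D3(BJ)/def2-SVP in the gas phase. The blind forecast of -16.0 kcal/mol for the reaction energy in electronic energy between the separate, relaxed molecules of the two sides at ωB97M-V/def2-TZVP//B3LYP-D3(BJ)/def2-SVP in the gas phase lies 3.4 kcal/mol under the calculated value.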